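We start with `FC(F)(F)O[CH2:1][C:6][Cl:4]` on the board. In this structure H1-C1 has to break and H1-C6 has to form: the hydrogen H1 moves from C1 over to its neighbour C6. Let us count what each carbon holds as drawn. C6 has two neighbours, C1 and Cl4, and carries no hydrogen. C1 has four: the oxygen of the trifluoromethoxy group, C6, H1 and one further hydrogen that bears no label. Once the step is over, each of the two carbons holds one hydrogen, one heteroatom and the other carbon. In the same step C1-C6 rises to a double bond. The oxygen stays on C1, Cl4 stays on C6, and the three fluorines stay where they are.

Where, then, is the fork? The bonds are the same on both paths, and what tells the paths apart is the name of the alkene at the end. One path is `FC(F)(F)O[CH2:1][C:6][Cl:4]>>FC(F)(F)O/[CH:1]=[CH:6]/[Cl:4]`, and it leads to the E-alkene `FC(F)(F)O/[CH:1]=[CH:6]/[Cl:4]`, with the oxygen on C1 and Cl4 on opposite sides of the new double bond. The other is `FC(F)(F)O[CH2:1][C:6][Cl:4]>>FC(F)(F)O/[CH:1]=[CH:6]\[Cl:4]`, and it leads to the Z-alkene `FC(F)(F)O/C=C\Cl`, with those two atoms on the same side.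

That leaves us several open questions. How far has the hydrogen travelled at each transition state? Do the breaking and the forming bond keep pace on each path, or does one of them run ahead? How high is each barrier above the reactant that the two paths share? And where do the two transition states differ?

We take the E-alkene path to begin with. Before we talk about progress along a bond, we fix our terms: bond orders are Wiberg bond orders in the IAO basis, at B3LYP-D3(BJ)/def2-SVP. On this path the optimised saddle point has 1.37 Å for H1-C6 and 1.29 Å for H1-C1 at the E-alkene transition state. How do the two changes compare in progress? In the calculation, H1-C1 and H1-C6 are about equally far along at the E-alkene transition state.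

Now we take the same walk along the Z-alkene path, where the saddle point has 1.40 Å for H1-C6 and 1.27 Å for H1-C1 at the Z-alkene transition state. And the progress of the two changes on this path? At the Z-alkene transition state, H1-C1 and H1-C6 are about equally far along.

We now have both saddle points on the board, each with the same bonds in motion, and their heights are still open. Let us settle the convention for the energies: the level is ωB97M-V/def2-TZVP//B3LYP-D3(BJ)/def2-SVP in the gas phase and the energies are given in electronic energy, unless something else is named; a barrier is counted from the reactant at its lowest located minimum. For the two paths out of our one reactant, from the Z-alkene path to the E-alkene path the barrier in electronic energy above the reactant at its lowest located minimum at ωB97M-V/def2-TZVP//B3LYP-D3(BJ)/def2-SVP in the gas phase goes up by 4.6 kcal/mol, from 9.2 kcal/mol to 13.8 kcal/mol. For the fork we drew at the start, the Z-alkene path is favoured over the E-alkene path, of the paths computed.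

Next we look at where each path ends, at the two alkenes themselves. The reaction energy in electronic energy between the separate, relaxed molecules of the two sides at ωB97M-V/def2-TZVP//B3LYP-D3(BJ)/def2-SVP in the gas phase on the Z-alkene path, -56.7 kcal/mol, and that on the E-alkene path, -55.8 kcal/mol, are about the same.

Back to the saddle points, and to the question of what differs between them. The two paths are about the same in the H1-C1 distance, the share of its change in bond order that H1-C6 has made and the share of its change in bond order that H1-C1 has made, all at the transition state. One distance stays open on our list, the forming one, and the two structures show H1-C6 at 1.37 Å at the E-alkene transition state, beside H1-C6 at 1.40 Å at the Z-alkene transition state.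

Finally we read the two barriers once more, this time from the method that produced the geometries. The barrier in electronic energy above the reactant at its lowest located minimum at B3LYP-D3(BJ)/def2-SVP in the gas phase on the Z-alkene path, 9.3 kcal/mol, is lower than that on the E-alkene path, 14.2 kcal/mol.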